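`FC(F)(F)c1ccc(/[CH:7]=[CH:5]\[CH2:9][N:6]=[N+:2]=[N-:8])cc1>>FC(F)(F)c1ccc([C@@H:7]([N:8]=[N+:2]=[N-:6])[CH:5]=[CH2:9])cc1`

`CC(C)(C)/[CH:7]=[CH:5]\[CH2:9][N:6]=[N+:2]=[N-:8]>>CC(C)(C)[C@H:7]([CH:5]=[CH2:9])[N:8]=[N+:2]=[N-:6]`

The pair shown is made of two reactions of a single class: from left to right as drawn, a [3,3]-sigmatropic shift of an allylic azide (Winstein rearrangement) each time.

Both the 4-(trifluoromethyl)phenyl member and the tert-butyl member have the same six labelled atoms at their centre: the carbons C7, C5 and C9 and the nitrogens N6, N2 and N8. On the left-hand side of each member stands an open-chain azide, bonded through N6 to the methylene carbon C9, with N2 in the middle of the azide chain and N8 at its free end. C7 there bears one hydrogen and the group that varies. On the right-hand side stands an isomer of that molecule, in which the azide chain is bonded through N8 to C7 and has N6 at its free end. C7 is a stereocentre on this side, and C9 is a terminal methylene carbon. For both members, the N8-C7 bond forms and the N6-C9 bond breaks. C9-C5 rises to a double bond, and C5-C7 drops to a single bond. The one group that is changed stands directly on C7, an atom whose bonds change, on both sides of the arrow. In the tert-butyl member, C7 is bonded to a quaternary carbon carrying three methyl groups. In the 4-(trifluoromethyl)phenyl member, C7 is bonded to a carbon of a benzene ring, and the trifluoromethyl group stands further off, on the ring carbon opposite that attachment point.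

At neither level is a structure relaxed again: reactants and products stand as optimised at B3LYP-D3(BJ)/def2-SVP; only the level changes; the reaction energies stay electronic and in the gas phase; either member's reaction energy is a difference between the reactant and the product, each at its lowest located minimum: right-hand side less left-hand side; lower means more negative or less positive, and a lower member is named only where the two differ by more than 1.0 kcal/mol.

The 4-(trifluoromethyl)phenyl member's reaction energy at B3LYP-D3(BJ)/def2-SVP amounts to 2.7 kcal/mol, the tert-butyl member's to -3.2 kcal/mol; the two differ by 5.9 kcal/mol, with the tert-butyl member the lower.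

At B3LYP-D3(BJ)/def2-TZVP, 2.3 kcal/mol is computed as the reaction energy of the 4-(trifluoromethyl)phenyl member, -2.8 kcal/mol as that of the tert-butyl member; the difference comes to 5.1 kcal/mol, and the lower value belongs to the tert-butyl member.

On paper, the tert-butyl member's reaction forwards and the 4-(trifluoromethyl)phenyl member's backwards add up to an exchange, whose energy is the tert-butyl member's reaction energy less the 4-(trifluoromethyl)phenyl member's.

Between B3LYP-D3(BJ)/def2-SVP and B3LYP-D3(BJ)/def2-TZVP the shifts in reaction energy are -0.4 kcal/mol for the 4-(trifluoromethyl)phenyl member, +0.4 kcal/mol for the tert-butyl member: the difference goes from -5.9 kcal/mol to -5.1 kcal/mol, a change of 0.8 kcal/mol.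

For this class the count runs over 106 pairs, which draw on 82 reactions: a pair's difference changes by a median of 0.4 kcal/mol, against 0.3 kcal/mol for a reaction energy alone, both as sizes; in eight pairs out of ten the change is 0.9 kcal/mol or less; of 82 pairs with a lower member at B3LYP-D3(BJ)/def2-SVP, that member is still the lower at B3LYP-D3(BJ)/def2-TZVP in 80, the other one in none, and the call is too close in 2; that count includes this pair.

If the pair is a new one of this class, the difference at B3LYP-D3(BJ)/def2-TZVP can be put equal to the one at B3LYP-D3(BJ)/def2-SVP, a rule that is off by 0.9 kcal/mol or less eight times out of ten; the ranking is kept in 80 of 82 ranked pairs; single reaction energies are shifted no more than differences in this class: 0.3 kcal/mol against 0.4 kcal/mol in the median; the 0.9 kcal/mol reflects how the differences scatter, not how accurate either level is.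

The rule, applied to this pair, misses by 0.8 kcal/mol, within the 0.9 kcal/mol allowed; the tert-butyl member stays the lower member, at B3LYP-D3(BJ)/def2-SVP and at B3LYP-D3(BJ)/def2-TZVP.

How often such an estimate holds was counted on some computed cases of the class; for further cases it may hold less often.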